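The reactant `C[c:3]1[cH:1][c:5](C(C)(C)O)o[n:4]1` is a five-membered ring made of three carbons, one nitrogen and one oxygen. C5 is bonded to the ring oxygen and to C1, and it carries a carbon with two methyl groups and a hydroxyl group. C3 carries a methyl group and sits between C1 and N4. C1 bears only a hydrogen. N4 is bonded to the ring oxygen and to C3.

What has to happen to reach `C[C:3]1=[CH:1][C:5]2(C(C)(C)O)O[N:4]12`? One new bond, C5-N4, forms across the ring. As drawn, nothing breaks. The oxygen, C5 and N4 then make a three-membered ring, and C5, N4, C3 and C1 make a four-membered ring that shares the C5-N4 edge with it. In the drawing the one remaining double bond lies between C3 and C1.

How costly should this be? The forecaster reasoned that the reactant would give up the delocalisation of its ring. It thought that two small fused rings would have to be paid for in the same motion, so the barrier should exceed that of ordinary thermal rearrangements. The forecaster argued that neither the methyl group nor the hydroxyl-bearing group would help.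

Where should the saddle point sit, and what shape should the path have? The forecaster judged that the product would lie high above the reactant, so the transition state should look like the product. Since only a single bond forms, it expected one saddle with no intermediate.

Two conventions are needed for what follows: unless something else is named, an energy here is an electronic energy at B3LYP-D3(BJ)/def2-SVP in the gas phase, and a barrier is counted from the minimum at the reactant end of the path. Also, bond orders are Wiberg bond orders in the IAO basis.

How high is the climb? At the geometry's own level the calculation gives a barrier in electronic energy above the minimum at the reactant end of the path at B3LYP-D3(BJ)/def2-SVP in the gas phase that comes to 94.4 kcal/mol. A single-point refinement yields a barrier in electronic energy above the minimum at the reactant end of the path at ωB97M-V/def2-TZVP//B3LYP-D3(BJ)/def2-SVP in the gas phase that comes to 91.2 kcal/mol. On the height, the blind forecast of 54.0 kcal/mol for the barrier in electronic energy above the minimum at the reactant end of the path at B3LYP-D3(BJ)/def2-SVP in the gas phase was 40.4 kcal/mol too low.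

Where on the path does the top lie? In the calculation the transition state lies at 22% of the stretch of the path in which the bonds change. The thing to look at there is the gap between C5 and N4: 22% into the stretch of the path in which the bonds change, the electronic energy at B3LYP-D3(BJ)/def2-SVP in the gas phase stands at 94.4 kcal/mol above the minimum at the reactant end of the path; C5-N4 is 1.91 Å long (bond order 0.39). The blind forecast that the transition state would be late does not hold: judged by how far the bond changes have come, the transition state is early.

What does the same contact look like toward the product end? There, 78% into the stretch of the path in which the bonds change, the electronic energy at B3LYP-D3(BJ)/def2-SVP in the gas phase stands at 82.0 kcal/mol above the minimum at the reactant end of the path; C5-N4 is 1.62 Å long (bond order 0.82).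

Does the path show any pause on the way? As to its shape, the blind forecast that the path would run in one stage holds: along the path the bonds change in one stage.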